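As drawn, the reactant `[CH2:7]=[CH:6][C@H:8]([O:5][C:2]#[N:9])c1cccnc1` has one carbon, C8, that carries three groups besides its hydrogen: a pyridine ring, a vinyl group made up of C6 and C7, and an oxygen, O5, which bears a cyano group made up of C2 and N9. The pyridine ring has six ring atoms, one of them nitrogen. One ring carbon lies between that nitrogen and the ring carbon joined to C8. C8 is a stereogenic centre, drawn as a single enantiomer. Next to it, C6 bears one hydrogen, and C7 is the methylene end of the vinyl group, with two hydrogens. At the other end of the chain, C2 is bonded to O5 and N9 and carries nothing else, and N9 is the terminal atom.

The labelled reaction is `c1cncc([C@H:8]([CH:6]=[CH2:7])[O:5][C:2]#[N:9])c1>>c1cncc(/[CH:8]=[CH:6]\[CH2:7][N:9]=[C:2]=[O:5])c1`. In this step a new bond N9-C7 forms and O5-C8 breaks. Four further bonds change in the same step: C2-O5 rises to a double bond, C8-C6 rises to a double bond, C6-C7 drops to a single bond, and the triple bond N9-C2 becomes a double bond. The atoms C8, C6, C7, N9, C2 and O5 make up a ring of six atoms at the transition state. None of the bonds of the pyridine ring stands among those that change.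

The product is the open chain `[O:5]=[C:2]=[N:9][CH2:7]/[CH:6]=[CH:8]\c1cccnc1`. The pyridine ring stays on C8, which keeps its hydrogen and now has a double bond to C6. C7 keeps its two hydrogens and now carries N9. O5 stands at the end of the chain, bonded to C2 alone, and C2 lies between N9 and O5 with a double bond to each. The product has no stereogenic carbon. It has a stereogenic double bond instead, between C8 and C6, and as drawn the pyridine ring and C7 stand on the same side of it.

48 reactions that we have computed ourselves make up a card of this reaction's class: each, as drawn, a [3,3]-sigmatropic rearrangement of an allylic cyanate or thiocyanate to an isocyanate or isothiocyanate, each with a path that joins its two ends; all of them are computed here along the path that forms the new stereogenic double bond in the (Z) form, and start from an allyl cyanate or allyl thiocyanate. Energies are electronic energies at ωB97M-V/def2-TZVP//B3LYP-D3(BJ)/def2-SVP in the gas phase; a barrier counts from the minimum at the reactant end of the path. On the card the middle eight tenths of the barriers run from 14.2 kcal/mol to 19.8 kcal/mol, around a median of 17.6 kcal/mol. The card's test on itself: each member is left out in turn and given the median of the others; the mean absolute error is 2.0 kcal/mol, and 67% of the estimates lie within two kcal/mol. This reaction's own estimate, made without it, is 17.6 kcal/mol. The calculation gives a barrier of 17.9 kcal/mol. This barrier lies inside the span in which eight of ten of the card's barriers lie. The estimate came out 0.3 kcal/mol too low, a miss smaller than the card's mean error of 2.0 kcal/mol. At the saddle point, for N9-C7 the card's middle eight tenths run from 2.40 Å to 2.65 Å, the card's estimate is 2.56 Å, the calculated length 2.58 Å; for O5-C8 the card's middle eight tenths run from 1.97 Å to 2.13 Å, the card's estimate is 2.05 Å, the calculated length 2.04 Å. Judged by how far the bond changes have come, the transition state is early.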